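`C[CH:1]=[N+:4]=[N-:6].CCO[C:2]#[CH:8]>>CCO[C:2]1=[CH:8][C@@H:1](C)[N:4]=[N:6]1`

`C[CH:1]=[N+:4]=[N-:6].CC(C)[C:2]#[CH:8]>>CC(C)[C:2]1=[CH:8][C@H:1](C)[N:4]=[N:6]1`

The pair shown is made of two reactions of a single class: from left to right as drawn, a 1,3-dipolar cycloaddition of a diazo compound to an alkyne each time.

Both reactions start from the same diazo compound: C1 carries a methyl group and is double-bonded to N4, which is double-bonded to the end nitrogen N6, with a formal plus charge on N4 and a formal minus charge on N6. Its partner on the left-hand side is a terminal alkyne, with C2 triple-bonded to C8 and a hydrogen on C8. On the right-hand side of each reaction stands one molecule, a five-membered ring of C1, C8, C2, N6 and N4, free of formal charges. The new bonds are C1-C8 and N6-C2. C1-N4 drops to a single bond, C8-C2 is a double bond in the ring, and no pair of bonded atoms comes apart. The one change is the group on C2: the ethoxy member has ethoxy, attached through its oxygen, and the isopropyl member has isopropyl, attached through its central carbon. On both sides of each reaction that group sits directly on C2, an atom that gains a new bond.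

Reactants and products keep the structures optimised at B3LYP-D3(BJ)/def2-SVP, at whichever level their energy is computed; one definition serves both members: right-hand side less left-hand side, taken between the separate, relaxed molecules of the two sides; the reaction energies compared are electronic ones, for the gas phase; reaction energies are ranked with their signs, the more negative being the lower, and not ranked at 1.0 kcal/mol or less apart.

The ethoxy member's reaction energy at B3LYP-D3(BJ)/def2-SVP amounts to -65.3 kcal/mol, the isopropyl member's to -57.1 kcal/mol: a difference of 8.2 kcal/mol, and the ethoxy member lies lower.

At B3LYP-D3(BJ)/def2-TZVP the reaction energy of the ethoxy member is -60.1 kcal/mol and that of the isopropyl member -52.0 kcal/mol; the difference comes to 8.1 kcal/mol, and the lower value belongs to the ethoxy member.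

The isopropyl member's reaction energy less the ethoxy member's equals the energy of an exchange on paper, in which the isopropyl member's reaction runs forwards and the ethoxy member's backwards.

From B3LYP-D3(BJ)/def2-SVP to B3LYP-D3(BJ)/def2-TZVP, +5.2 kcal/mol is the shift of the ethoxy member's reaction energy and +5.1 kcal/mol that of the isopropyl member's; with its sign, the difference is +8.2 kcal/mol before and +8.1 kcal/mol after the change, 0.1 kcal/mol apart.

Within the class (329 counted pairs from 315 reactions), a pair's difference changes by a median of 0.6 kcal/mol, against 5.2 kcal/mol for a reaction energy alone, both as sizes; in eight pairs out of ten the change is 1.2 kcal/mol or less; 261 pairs can be ranked at B3LYP-D3(BJ)/def2-SVP, and at B3LYP-D3(BJ)/def2-TZVP the ranking is unchanged in 228, reversed in 3 and lost, as too close, in 30; that count includes this pair.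

Given a further pair from this class, the difference at B3LYP-D3(BJ)/def2-SVP serves as the estimate at B3LYP-D3(BJ)/def2-TZVP, to within 1.2 kcal/mol eight times out of ten; of the 261 ranked pairs the ranking survives in 228; for a single reaction energy the median shift is 5.2 kcal/mol, two times the difference's 0.6 kcal/mol or more; agreement between the two settings is counted; the accuracy of either level is a separate matter.

The rule, applied to this pair, misses by 0.1 kcal/mol, within the 1.2 kcal/mol allowed; the ethoxy member stays the lower member, at B3LYP-D3(BJ)/def2-SVP and at B3LYP-D3(BJ)/def2-TZVP.

How often such an estimate holds was counted on some computed cases of the class; for further cases it may hold less often.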